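Start with what sits on the reacting atoms. In the three-atom partner `C[N-:5][N+:7]#[C:1]C(F)(F)F`, C1 carries a trifluoromethyl group, N7 is the positively charged middle atom, and the negatively charged N5 bears a methyl group. In the alkene `CN(C)[CH:3]=[CH2:9]`, C3 holds the dimethylamino group and C9 is a plain methylene end. The product `CN(C)[C@H:3]1[C:1](C(F)(F)F)=[N:7][N:5](C)[CH2:9]1` is a ring of five atoms. To get there, C1-C3 forms and N5-C9 forms, the drawn triple bond C1-N7 drops to a double bond, and the double bond C3-C9 drops to a single bond. The dimethylamino group ends up on the ring carbon next to the one that carries the trifluoromethyl group.

How high would one put the climb, judging from the drawings alone? The forecaster reasoned that both new bonds close in a single pass. It reasoned that the trifluoromethyl group makes the carbon end of the three-atom partner hungry for electrons, and that the amino-substituted alkene should be eager to supply them. The forecaster thought the dimethylamino group would steady positive charge growing on its own carbon. The barrier should then come out below that of an ordinary, unactivated alkene. For the energy released, the forecaster argued that two pi bonds are traded for two sigma bonds, and that the charge separation of the three-atom partner would vanish on ring closure. It expected the new ring to cost almost nothing, so a very favourable reaction energy was expected.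

Before any energy, the convention: barriers are counted from the separated molecules; unless something else is named they are given in electronic energy, in the gas phase, at ωB97M-V/def2-TZVP//B3LYP-D3(BJ)/def2-SVP. For this saddle point the calculation finds a barrier of 7.6 kcal/mol in electronic energy above the separated molecules at ωB97M-V/def2-TZVP//B3LYP-D3(BJ)/def2-SVP in the gas phase. On the height of the climb, the blind forecast of 11.0 kcal/mol for the barrier in electronic energy above the separated molecules at ωB97M-V/def2-TZVP//B3LYP-D3(BJ)/def2-SVP in the gas phase came out 3.4 kcal/mol too high. The product side comes with a reaction energy of -68.4 kcal/mol in electronic energy between the separate, relaxed molecules of the two sides at ωB97M-V/def2-TZVP//B3LYP-D3(BJ)/def2-SVP in the gas phase. The blind forecast of -52.0 kcal/mol for the reaction energy in electronic energy between the separate, relaxed molecules of the two sides at ωB97M-V/def2-TZVP//B3LYP-D3(BJ)/def2-SVP in the gas phase came out 16.4 kcal/mol too high.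

That one barrier is a matter of which method evaluates the same geometries. Side by side, keeping the structures of the saddle point and of the minima on both sides as B3LYP-D3(BJ)/def2-SVP gave them, the barrier in electronic energy above the separated molecules in the gas phase is 2.2 kcal/mol at B3LYP-D3(BJ)/def2-SVP, 0.4 kcal/mol at B3LYP-D3(BJ)/6-31G(d), 9.0 kcal/mol at M06-2X/def2-TZVP, 5.4 kcal/mol at PBE0-D3(BJ)/def2-TZVP and 7.6 kcal/mol at ωB97M-V/def2-TZVP. Against the method that supplied the geometries, in electronic energy in the gas phase, the change from B3LYP-D3(BJ)/def2-SVP to B3LYP-D3(BJ)/6-31G(d)//B3LYP-D3(BJ)/def2-SVP lowers the barrier, counted from the separated molecules, by 1.8 kcal/mol. With a different functional, in electronic energy in the gas phase, the change from B3LYP-D3(BJ)/def2-SVP to M06-2X/def2-TZVP//B3LYP-D3(BJ)/def2-SVP raises the barrier, counted from the separated molecules, by 6.8 kcal/mol. For the third, in electronic energy in the gas phase, the change from B3LYP-D3(BJ)/def2-SVP to PBE0-D3(BJ)/def2-TZVP//B3LYP-D3(BJ)/def2-SVP raises the barrier, counted from the separated molecules, by 3.2 kcal/mol.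

The surroundings come next. For acetonitrile, going from the gas phase to a conductor-like polarizable continuum model of acetonitrile at B3LYP-D3(BJ)/def2-SVP, in electronic energy, raises the barrier, counted from the separated molecules, by 2.0 kcal/mol. With the other model of the same solvent, going from the gas phase to the SMD (solvation model based on density) continuum model of acetonitrile at B3LYP-D3(BJ)/def2-SVP, in electronic energy, raises the barrier, counted from the separated molecules, by 1.6 kcal/mol. Turning to toluene, going from the gas phase to a conductor-like polarizable continuum model of toluene at B3LYP-D3(BJ)/def2-SVP, in electronic energy, raises the barrier, counted from the separated molecules, by 1.1 kcal/mol. Finally, going from the gas phase to the SMD (solvation model based on density) continuum model of toluene at B3LYP-D3(BJ)/def2-SVP, in electronic energy, moves the barrier, counted from the separated molecules, by 0.8 kcal/mol, which counts as about the same.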